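`C[c:6]1[cH:7][cH:4]c(=O)o[cH:3]1.CC(C)(C)[C:1]#[CH:9]>>CC(C)(C)[C:1]1=[CH:9][C@@H:4]2C(=O)O[C@H:3]1[C:6](C)=[CH:7]2`

`C[c:6]1[cH:7][cH:4]c(=O)o[cH:3]1.FC(F)[C:1]#[CH:9]>>C[C:6]1=[CH:7][C@@H:4]2C(=O)O[C@H:3]1[C:1](C(F)F)=[CH:9]2`

The two reactions drawn here belong to one class: read from left to right, each is a Diels-Alder reaction of a 2-pyrone with an alkyne.

Both the tert-butyl member and the difluoromethyl member start from one and the same pyrone: a six-membered ring of C3, C6, C7, C4, a carbonyl carbon and a ring oxygen. C3 is bonded to the ring oxygen, C4 to the carbonyl carbon, and C6 carries a methyl group. The diene runs C3, C6, C7, C4, with C3 and C4 as its ends. The partner each time is a terminal alkyne: C9 is the end carbon, carrying hydrogen, and C1 is the inner alkyne carbon. Two new bonds form in both, C4-C9 and C3-C1, and no bond is drawn as breaking. C6-C3 drops to a single bond, C4-C7 drops to a single bond, C7-C6 rises to a double bond, and C9-C1 goes from triple to double. Now the one change: the group directly on C1, an atom that gains a bond, is tert-butyl in the tert-butyl member and difluoromethyl in the difluoromethyl member. Each product is a bridged bicyclic lactone: a six-membered carbon ring C3, C1, C9, C4, C7, C6, spanned across C3 and C4 by the ester bridge.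

The zero of both barriers is the separated molecules; both levels are asked on one set of geometries, optimised at B3LYP-D3(BJ)/def2-SVP; a gap is called only where it is larger than 1.0 kcal/mol; the kind of energy and the medium stay the same throughout: electronic energy, in the gas phase.

At B3LYP-D3(BJ)/def2-SVP the calculation gives 19.7 kcal/mol for the tert-butyl member and 14.3 kcal/mol for the difluoromethyl member; between the two lies a gap of 5.4 kcal/mol, the difluoromethyl member being the lower.

At ωB97M-V/def2-TZVP one finds a barrier of 23.7 kcal/mol for the tert-butyl member and of 19.3 kcal/mol for the difluoromethyl member: the two lie 4.4 kcal/mol apart, and the difluoromethyl member has the lower barrier.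

With the change of level the tert-butyl member's barrier moves by +4.0 kcal/mol and the difluoromethyl member's by +5.0 kcal/mol; the difluoromethyl member's barrier less the tert-butyl member's makes a gap of -5.4 kcal/mol before the change and of -4.4 kcal/mol after, a move of 1.0 kcal/mol.

With 533 pairs of 315 reactions of this class counted, a single barrier moves by a median of 4.6 kcal/mol, the gap of a pair by a median of 0.6 kcal/mol, signs left aside; eight of ten gaps keep within 1.4 kcal/mol; counted over the 344 pairs whose gap is called at B3LYP-D3(BJ)/def2-SVP: the same order at ωB97M-V/def2-TZVP in 251, the other order in 14, too close to call in 79; this pair is among those counted.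

If a further pair of this class is in question, take the gap at B3LYP-D3(BJ)/def2-SVP as the estimate of the gap at ωB97M-V/def2-TZVP, usually to within 1.4 kcal/mol; the barriers themselves move at least twice as far: 4.6 kcal/mol in the median against 0.6 kcal/mol; the 1.4 kcal/mol comes from the spread of the gaps' moves and holds nothing of the error of either level.

This pair's gap moves by 1.0 kcal/mol, within the 1.4 kcal/mol that eight of ten keep; the order of the two holds, with the difluoromethyl member the lower at B3LYP-D3(BJ)/def2-SVP as at ωB97M-V/def2-TZVP.

How often such an estimate holds was counted on some computed cases of the class; for further cases it may hold less often.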